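`c1coc([CH2:3]/[CH:7]=[CH:8]\[CH:1]=[CH:6]/[CH:9]=[CH2:4])n1>>c1coc(/[CH:3]=[CH:7]/[CH:8]=[CH:1]\[CH:6]=[CH:9]/[CH3:4])n1`

`Fc1ccc([CH2:3]/[CH:7]=[CH:8]\[CH:1]=[CH:6]/[CH:9]=[CH2:4])cc1>>Fc1ccc(/[CH:3]=[CH:7]/[CH:8]=[CH:1]\[CH:6]=[CH:9]/[CH3:4])cc1`

The two reactions drawn here belong to one class: read from left to right, each is a [1,7]-sigmatropic hydrogen shift.

The single change between the two structures is the group on C3: an oxazol-2-yl ring in the oxazol-2-yl member, a 4-fluorophenyl ring in the 4-fluorophenyl member. The oxazole ring has five ring atoms and is attached through its carbon between nitrogen and oxygen; the benzene ring has six, with fluorine opposite the point of attachment. Each reactant is an open chain of seven carbons, running C3, C7, C8, C1, C6, C9, C4. C3 is a methylene carbon that carries H3, and C4 is the methylene end of the chain. Three double bonds lie between them, at C7-C8, C1-C6 and C9-C4. In both reactions H3-C3 breaks and H3-C4 forms. C7-C8, C1-C6 and C9-C4 each drop to a single bond, while C3-C7, C8-C1 and C6-C9 each rise to a double bond. The changed group sits directly on C3, the atom whose bond to H3 breaks, and C4 lies at the opposite end of the chain. Each product is again an open chain with three double bonds; the ring stands on C3, now a double-bonded carbon, and C4 is a methyl group.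

A gap is called only where it is larger than 1.0 kcal/mol; both media use one set of geometries, optimised in the gas phase; the barriers are given in electronic energy, all of them at B3LYP-D3(BJ)/def2-SVP; a barrier means, for both members, the height above the reactant at its lowest located minimum.

For the oxazol-2-yl member the barrier in the gas phase is 17.1 kcal/mol, for the 4-fluorophenyl member it is 18.2 kcal/mol: the oxazol-2-yl member has the lower barrier, by 1.1 kcal/mol.

The oxazol-2-yl member's barrier stands at 17.5 kcal/mol and the 4-fluorophenyl member's at 18.6 kcal/mol in a conductor-like polarizable continuum model of toluene: the two lie 1.1 kcal/mol apart, and the oxazol-2-yl member has the lower barrier.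

From the gas phase to the conductor-like model of toluene the oxazol-2-yl member's barrier moves by +0.4 kcal/mol and the 4-fluorophenyl member's by +0.4 kcal/mol: taken as the 4-fluorophenyl member's barrier less the oxazol-2-yl member's, the gap is +1.1 kcal/mol before the change and after, the same to the tenth.

Over 164 counted pairs, made of 66 reactions of this class, the median size of a barrier's move is 0.3 kcal/mol, that of a gap's move 0.1 kcal/mol; 0.3 kcal/mol or less is the move of eight gaps in ten; among the 102 pairs with a called gap in the gas phase the order is the same in the conductor-like model of toluene for 98, the other way round for none and too close to call for 4; this pair is one of those counted.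

As for a further pair of this class, the gap in the gas phase stands for the gap in the conductor-like model of toluene, give or take 0.3 kcal/mol in eight cases of ten; the barriers themselves move at least twice as far: 0.3 kcal/mol in the median against 0.1 kcal/mol; what is counted is what the change of medium does to a pair's gap, not the error of the continuum model.

This pair's gap moves by 0.0 kcal/mol, within the allowance of 0.3 kcal/mol; and the order stands: the lower barrier is the oxazol-2-yl member's in the gas phase and in the conductor-like model of toluene.

How often such an estimate holds was counted on some computed cases of the class; for further cases it may hold less often.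

The gas-phase barriers are better taken from ωB97M-V/def2-TZVP, which on the same geometries gives 24.4 kcal/mol for the oxazol-2-yl member and 25.2 kcal/mol for the 4-fluorophenyl member.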